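Question: for the step `[H]/N=[CH:5]\[C:1](=[CH:7]\OC)[NH2:8]>>[H]/N=[CH:5]\[CH:7](OC)[C-:1]=[NH2+:8]`, how high is the barrier, how long are the two changing carbon-carbon bonds at the saddle point, and where on the path does the transition state lie?

The forecaster thought at once of a shift of a carbon substituent from one end of a double bond to the other. In the reactant `[H]/N=[CH:5]\[C:1]([NH2:8])=[CH:7]\OC` the imine carbon C5 is bonded to C1, which also bears the amino nitrogen N8 and is doubly bonded to C7, the carbon with the methoxy group. In the product `[H]/N=[CH:5]\[CH:7]([C-:1]=[NH2+:8])OC` C5 is attached to C7. So C7-C5 forms and C1-C5 breaks, and C5, C1 and C7 make up a ring of three atoms at the transition state. C1 is left without hydrogen and is drawn with a negative formal charge next to a positively charged N8.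

The forecaster pictured this product as an amino-substituted carbene. It reasoned that the step would be the reverse of the migration that turns a carbene into an alkene. The forecaster argued that giving up a pi bond and a sigma bond for one new sigma bond and a lone pair should cost a great deal of energy, even though donation from the amino group was thought to ease that cost. The way back was expected to keep a barrier of its own, since the forecaster assumed that the same donation would make the carbene reluctant to accept the migrating group. The forward barrier should then be the reaction energy plus that reverse barrier. From so costly a step the forecaster inferred that the saddle point would look like the product. It expected the new bond to C7 to be largely made and the old bond to C1 to be well stretched, so that the breaking bond should be the longer of the two.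

Now the calculation, beginning with the geometry of the three-membered arrangement. For the forming bond the calculation gives C7-C5 measuring 1.73 Å at the transition state; the forecast of 1.80 Å for C7-C5 is 0.07 Å longer than the calculated value and counts as a hit. For the breaking bond it gives C1-C5 measuring 1.73 Å; the forecast of 2.05 Å for C1-C5 is 0.32 Å longer than the calculated value. For reference, the ends of the path show C1-C5 measuring 1.47 Å at the reactant end of the path and C7-C5 measuring 1.53 Å at the product end of the path.

The energy comes next, and a convention is needed: barriers are counted from the minimum at the reactant end of the path; unless something else is named they are given in electronic energy, in the gas phase, at M06-2X/def2-TZVP//B3LYP-D3(BJ)/def2-SVP. The calculation gives a barrier in electronic energy above the minimum at the reactant end of the path at M06-2X/def2-TZVP//B3LYP-D3(BJ)/def2-SVP in the gas phase that comes to 56.3 kcal/mol; the blind forecast of 58.0 kcal/mol for the barrier in electronic energy above the minimum at the reactant end of the path at M06-2X/def2-TZVP//B3LYP-D3(BJ)/def2-SVP in the gas phase lies 1.7 kcal/mol over the calculated value and counts as a hit. The calculation also gives a reaction energy in electronic energy between the minima at the two ends of the path at M06-2X/def2-TZVP//B3LYP-D3(BJ)/def2-SVP in the gas phase that comes to 35.1 kcal/mol.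

What remains is how far the bonds have come at the saddle point. Here by bond order is meant the Wiberg bond order in the IAO basis, by charge the IAO charge, at B3LYP-D3(BJ)/def2-SVP. By the calculation, C7-C5 stands at 61% of its change in bond order at the transition state, and C1-C5 stands at 45% of its change in bond order. On average the two forming and breaking bonds stand at 53% of their change in bond order. On the position of the transition state: the blind forecast that the transition state would be late does not hold: the transition state is central.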